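One bond has to be made and two have to be broken in `c1cc([C@@H:8]([F:4])[CH2:9][SiH3:6])ccn1>>[F:4][SiH3:6].c1cc([CH:8]=[CH2:9])ccn1`: Si6-F4 forms, and Si6-C9 and C8-F4 break. As drawn, from left to right, this step is a four-centre beta-elimination of a 2-substituted ethylsilane. On the left stands a single molecule, a chain of two carbons, C8 and C9, with a pyridine ring on C8. C8 is a stereocentre as drawn, and it carries F4, one hydrogen and the ring, attached at the ring position opposite the nitrogen. C9 is a methylene carbon bearing the silyl group, whose silicon is Si6 with three hydrogens. On the right stand two molecules. One is fluorosilane, in which Si6 holds F4 and three hydrogens. The other is vinylpyridine, whose two-carbon alkene chain consists of C8, on the ring, and C9, the methylene end. The new bond on the product side is Si6-F4, between a silicon and a fluorine that stand on neighbouring carbons in the reactant. Gone are Si6-C9, which ties the silyl group to the chain, and C8-F4, the carbon-fluorine bond. C9-C8 rises to a double bond. The stereocentre at C8 is absent from the product as drawn. Every species is neutral, with no formal charge on any atom. Both reaction energies are differences between the separate, relaxed molecules of the two sides, product side less reactant side; throughout this class one molecule becomes two; the geometries, the harmonic frequencies and the energies all come from one level, B3LYP-D3(BJ)/def2-SVP in the gas phase. The correction of this step is -2.1 kcal/mol: its reaction energy is -9.7 kcal/mol in electronic energy and -11.8 kcal/mol with zero-point energy. The correction is a change in zero-point energy, the energy that every vibration keeps even at absolute zero: where one molecule splits, some of its vibrations turn into translation and rotation of the two parts, which takes from the product side's zero-point energy. Taking every class together, over 8,144 computed steps in which one molecule becomes two, none larger than 24 non-hydrogen atoms, the median correction is -3.8 kcal/mol, four in five from -5.0 kcal/mol to -2.4 kcal/mol; a step of an unknown class can go by this: take 3.8 kcal/mol off its electronic reaction energy, give or take 1.4 kcal/mol. For the 158 steps counted in this class alone the correction has a median of -2.2 kcal/mol and spans -3.1 kcal/mol to -1.8 kcal/mol in four cases of five; this step's own correction lies inside that range. The reaction energy with zero-point energy of a further step of this class is estimated by its electronic reaction energy less 2.2 kcal/mol, the margin being 0.9 kcal/mol, as far as that range reaches from the median; both margins are on the correction between the two kinds of energy, neither on the level's own error. Here the rule by the count of molecules yields -13.5 kcal/mol and the calculation -11.8 kcal/mol: a gap of 1.7 kcal/mol, outside that rule's margin of 1.4 kcal/mol. Worked with the class's median, -9.7 kcal/mol less 2.2 kcal/mol comes to -11.9 kcal/mol, 0.1 kcal/mol from the computed -11.8 kcal/mol, inside the class's margin of 0.9 kcal/mol; here the class's rule comes nearer.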